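In `N[C:5](N)=[NH:8].C[C:2](C)=[CH2:3]>>C[C:2]1(C)[NH:8][C:5](N)(N)[CH2:3]1` the bonds to be made are C3-C5 and C2-N8, while C2-C3 drops to a single bond and C5-N8 drops to a single bond.

In this step a carbon-carbon bond forms, a carbon-nitrogen bond forms, a carbon-carbon double bond becomes a single bond and a carbon-nitrogen double bond becomes a single bond; the steps of its class, steps that start from two molecules, taken from a public data set and computed anew, all share this pattern of bonds between the same elements. The class takes in which changing bonds share an atom and leaves out all else in a structure; in size the members go up to 10 non-hydrogen atoms.

What is the nitrogen-rich molecule? It is guanidine. Its central carbon C5 bears two amino groups and is doubly bonded to N8, and N8 carries one hydrogen.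

What is the other molecule? It is isobutene. C2 bears two methyl groups and is doubly bonded to C3, a methylene end with two hydrogens.

Which atoms pair up? The methylene end C3 joins the guanidine carbon C5, and the dimethyl-bearing carbon C2 joins the imino nitrogen N8.

What does the product hold that is new? It holds a saturated four-membered ring, closed by the two new bonds, with C2, N8, C5 and C3 in turn around it. C5 now bears two amino groups, N8 and C3. C2 bears two methyl groups, N8 and C3. N8 is a ring nitrogen with one hydrogen, and C3 is a ring methylene.

On geometries from B3LYP-D3(BJ)/def2-SVP throughout: electronic energies in the gas phase, with barriers from the separated molecules. This step's barrier is 59.1 kcal/mol at B3LYP/def2-SVP and 52.1 kcal/mol at B3LYP-D3(BJ)/def2-SVP: it moves by -7.0 kcal/mol. For that change the class's median is -7.2 kcal/mol over 85 steps computed alike; eight of ten lie between -8.4 kcal/mol and -5.9 kcal/mol; this step lies inside that span. Add the class's median to a barrier at B3LYP/def2-SVP: in eight of ten or more of these steps the sum lay within 1.3 kcal/mol of the barrier at B3LYP-D3(BJ)/def2-SVP; on a next step of the class allow for as much. This step's own barriers, 59.1 kcal/mol at B3LYP/def2-SVP and 52.1 kcal/mol at B3LYP-D3(BJ)/def2-SVP, differ by 7.0 kcal/mol; adding the median gives 51.9 kcal/mol and leaves 0.2 kcal/mol: within the allowance. This step belongs to the 85 steps counted.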